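Take the two aldehydes as drawn, and look at what sits beside the carbonyl group. In `O=CCF` the carbonyl carbon carries a methylene, and that methylene bears one fluorine. In `O=CCc1c(F)c(F)c(F)c(F)c1F` the same methylene bears a pentafluorophenyl ring. Each aldehyde meets the diene `C=CC(=C)C`. Now write out the fluoro member with its atoms numbered: `C[C:7]([CH:4]=[CH2:5])=[CH2:8].FC[CH:6]=[O:2]>>C[C:7]1=[CH:4][CH2:5][O:2][C@H:6](CF)[CH2:8]1`. The pentafluorophenyl member carries the same numbering.

What has to happen? Two bonds form, C8-C6 and C5-O2, and the reacting atoms make a ring of six atoms. C6-O2, C4-C5 and C7-C8 drop to single bonds, and C7-C4 rises to a double bond. Where, then, is the change? It stands on the methylene, and that methylene sits next to the reacting atom C6.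

What would you expect from the structures alone? The forecaster reasoned that anything draining electron density from C6 and O2 should bring the barrier down. It reasoned that a fluorine on that methylene would pull more strongly than a ring attached through carbon. It also reasoned that the large ring would add attractive dispersion near the diene at the transition state, and that this should outweigh the edge of fluorine. The forecaster concluded that the pentafluorophenyl member would have the lower barrier by a small margin.

The setting, unless another is named: electronic energy, ωB97M-V/def2-TZVP//B3LYP-D3(BJ)/def2-SVP, the gas phase, with a barrier measured from the separated molecules. The members are compared by their exo transition states, and the endo ones are left out. The blind forecast that the pentafluorophenyl member would have the lower barrier does not hold: the barrier in electronic energy above the separated molecules at ωB97M-V/def2-TZVP//B3LYP-D3(BJ)/def2-SVP in the gas phase for the pentafluorophenyl member, 25.8 kcal/mol, is higher than that for the fluoro member, 23.1 kcal/mol. From one member to the other, the barrier in electronic energy above the separated molecules at ωB97M-V/def2-TZVP//B3LYP-D3(BJ)/def2-SVP in the gas phase of the fluoro member lies 2.7 kcal/mol below that of the pentafluorophenyl member. Concerning the size of that gap, the blind forecast of 1.5 kcal/mol for the gap by which the pentafluorophenyl member would lie below the other, both barriers taken in electronic energy above the separated molecules at ωB97M-V/def2-TZVP//B3LYP-D3(BJ)/def2-SVP in the gas phase, came out 4.2 kcal/mol too large.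

Now you step inside the two transition states. By bond order is meant the Wiberg bond order in the IAO basis, by charge the IAO charge, at B3LYP-D3(BJ)/def2-SVP. The varied group stands beside C6. Begin with the bond that C6 makes to C8: C8-C6 at the transition state of the fluoro member, 2.02 Å, is shorter than that bond at the transition state of the pentafluorophenyl member, 2.06 Å. What about the carbon-oxygen bond at the other end of the ring? You find that C5-O2 at the transition state of the pentafluorophenyl member, 2.09 Å, is shorter than that bond at the transition state of the fluoro member, 2.13 Å. Within the fluoro member, C8-C6 is further along than C5-O2 at the transition state of the fluoro member. Across the pair, the transition state is early in both members.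

And the charges on the four atoms that take the new bonds? The two members are about the same in the charge on C8, the charge on C5, the charge on C6 and the charge on O2, all at the transition state.

Where does each reaction end? The reaction energy in electronic energy between the separate, relaxed molecules of the two sides at ωB97M-V/def2-TZVP//B3LYP-D3(BJ)/def2-SVP in the gas phase for the fluoro member, -30.6 kcal/mol, is lower than that for the pentafluorophenyl member, -28.2 kcal/mol.

One last comparison is yours to read beside the first: the barrier in electronic energy above the separated molecules at B3LYP-D3(BJ)/def2-SVP in the gas phase for the fluoro member, 17.1 kcal/mol, is lower than that for the pentafluorophenyl member, 20.2 kcal/mol.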